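Picture what went through the forecaster's mind on seeing the two structures. The forecaster thought of a ring closure in which a four-carbon chain adds across a carbon-carbon double bond. Before we follow that thought, you need the names: partner A is `[CH2:2]=[CH:7]/[CH:1]=[CH:8]/Br`, which bears C1, C2, C7 and C8, and partner B is `CO/[CH:4]=[CH:3]/C=O`, which bears C3 and C4. Read the drawings with me. In partner A the bromine stands on C8, and C2 is a plain methylene end. In partner B the methoxy group stands on C4 and the aldehyde group on C3. The product `CO[C@H:4]1[C@H:8](Br)[CH:1]=[CH:7][CH2:2][C@@H:3]1C=O` is a six-membered ring. C2-C3 forms and C8-C4 forms.

Which of the two new bonds did the forecaster picture as the tighter one at the saddle point? The forecaster reasoned that the bromine would push electron density toward the distant end of the chain, so that C2 should be the nucleophilic end. It reasoned that the aldehyde group would draw density from C3, and so mistook C3 for the electrophilic site, which in this conjugated aldehyde is the far carbon, C4. From this the forecaster expected C2-C3 to be the tighter contact and C8-C4 to stay stretched. The forecaster argued that C8 and C4 each carry a substituent, which should also keep them apart.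

And the height of the climb? The forecaster reasoned that the methoxy group would feed into the same double bond from which the aldehyde group would draw. It thought that this should blunt partner B as an electrophile and should push the barrier up. The forecaster judged that the bromine would help only slightly. Where along the path would the saddle point lie? The forecaster expected an early one, since the new bonds should still be long there.

Now to the calculation, and geometry comes before energy. The reacting atoms make a ring of six atoms at an endo saddle point, with the aldehyde group s-cis to the reacting double bond beside it, and the path has a single stage. The optimised structure has a single imaginary frequency of 531i cm-1. Look at the methylene end of partner A: the saddle point shows C2-C3 at 2.24 Å at the transition state. The forecast of 2.15 Å for C2-C3 is 0.09 Å shorter than the calculated value and counts as a hit. Turn to the bromine-bearing carbon, where the same structure has C8-C4 at 2.13 Å. On this second contact, the forecast of 2.45 Å for C8-C4 is 0.32 Å longer than the calculated value. Set side by side, C2-C3 at the transition state, 2.24 Å, is longer than C8-C4, 2.13 Å. The forecast that C2-C3 would be the tighter contact does not hold.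

How far have the bonds come? A word on the bookkeeping: bond orders are Wiberg bond orders in the IAO basis and charges are IAO charges, at B3LYP-D3(BJ)/def2-SVP. By that count C2-C3 stands at 37% of its change in bond order at the transition state, and C8-C4 stands at 43% of its change in bond order. For the pair, the two forming bonds have made 40% of their change in bond order on average. As for the place of the saddle point on the path, the blind forecast that the transition state would be early holds: the transition state is early.

What does it cost to bring the partners into shape? You need the convention here: what follows is electronic energy at ωB97M-V/def2-TZVP on geometries from B3LYP-D3(BJ)/def2-SVP in the gas phase wherever nothing else is named, with each barrier counted from the separated molecules. Bending the two molecules takes 24.8 kcal/mol of electronic energy to distort partner A into its transition-state shape at B3LYP-D3(BJ)/def2-SVP in the gas phase. The other molecule needs 14.1 kcal/mol of electronic energy to distort partner B into its transition-state shape at B3LYP-D3(BJ)/def2-SVP in the gas phase. Against this stands an electronic interaction energy of -20.0 kcal/mol between the two distorted partners at the transition state at B3LYP-D3(BJ)/def2-SVP in the gas phase. At the end of the path the ring closure comes with a -38.5 kcal/mol reaction energy in electronic energy between the separate, relaxed molecules of the two sides at ωB97M-V/def2-TZVP//B3LYP-D3(BJ)/def2-SVP in the gas phase.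

How high, then, is the climb itself? One functional yields a 24.9 kcal/mol barrier in electronic energy above the separated molecules at M06-2X/def2-TZVP//B3LYP-D3(BJ)/def2-SVP in the gas phase. The calculation that the estimate is judged against has a 25.4 kcal/mol barrier in electronic energy above the separated molecules at ωB97M-V/def2-TZVP//B3LYP-D3(BJ)/def2-SVP in the gas phase. The blind forecast of 23.0 kcal/mol for the barrier in electronic energy above the separated molecules at ωB97M-V/def2-TZVP//B3LYP-D3(BJ)/def2-SVP in the gas phase lies 2.4 kcal/mol under the calculated value.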